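`C[CH:3]=[N+:5]=[N-:4].C[C:8]#[C:6]c1ccccn1`

Notes to self, starting from what is drawn. The diazo carbon C3 carries a methyl group and one hydrogen, with N5 in the middle of the diazo unit and N4 at its end. On the alkyne, C8 carries a methyl group and C6 a pyridine ring, joined through the ring carbon next to the ring nitrogen. The step as drawn: `C[CH:3]=[N+:5]=[N-:4].C[C:8]#[C:6]c1ccccn1>>C[C@@H:3]1[N:5]=[N:4][C:6](c2ccccn2)=[C:8]1C`. The step drawn here, read from left to right, is a 1,3-dipolar cycloaddition of a diazo compound to an alkyne. C3-C8 and N4-C6 are the two new bonds, and they close a ring of five atoms, with C3 as its saturated carbon.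

The forecaster reasoned that the methyl group on C3 helps the diazo carbon act as the nucleophilic end. The forecaster thought that an internal alkyne is less reactive than a terminal one. Both new bonds were expected to form in one concerted, slightly asynchronous transition state. The forecaster argued that a carbon-carbon pi bond and the weak dipole give way to two new sigma bonds. That closure should be strongly exothermic.

How high is the barrier? Convention for these notes: unless something else is named, barriers are counted from the separated molecules and given in electronic energy, in the gas phase, at ωB97M-V/def2-TZVP//B3LYP-D3(BJ)/def2-SVP. The calculation arrives at a barrier of 15.5 kcal/mol in electronic energy above the separated molecules at ωB97M-V/def2-TZVP//B3LYP-D3(BJ)/def2-SVP in the gas phase. For the height of the saddle point, the blind forecast of 14.0 kcal/mol for the barrier in electronic energy above the separated molecules at ωB97M-V/def2-TZVP//B3LYP-D3(BJ)/def2-SVP in the gas phase proved 1.5 kcal/mol too low, which counts as a hit.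

Now the kind of energy. Zero-point energy is the vibrational energy a molecule keeps even in its lowest vibrational state. Counting it gives a barrier of 16.7 kcal/mol in electronic energy with zero-point energy above the separated molecules at ωB97M-V/def2-TZVP//B3LYP-D3(BJ)/def2-SVP in the gas phase. Enthalpy comes next, with a barrier of 16.1 kcal/mol in enthalpy above the separated molecules at ωB97M-V/def2-TZVP//B3LYP-D3(BJ)/def2-SVP in the gas phase. Seen as a shift, at B3LYP-D3(BJ)/def2-SVP in the gas phase, enthalpy in place of electronic energy moves the barrier, counted from the separated molecules, by 0.6 kcal/mol: the two values count as about the same. Free energy comes after that, and here the saddle point stands at a barrier of 29.6 kcal/mol in free energy (harmonic, 1 atm) above the separated molecules at ωB97M-V/def2-TZVP//B3LYP-D3(BJ)/def2-SVP in the gas phase. Treating the low modes differently leaves a barrier of 30.0 kcal/mol in free energy (low modes after Grimme, 1 atm) above the separated molecules at ωB97M-V/def2-TZVP//B3LYP-D3(BJ)/def2-SVP in the gas phase. Switching the standard state gives a barrier of 27.7 kcal/mol in free energy (harmonic, 1 M) above the separated molecules at ωB97M-V/def2-TZVP//B3LYP-D3(BJ)/def2-SVP in the gas phase. With both choices changed, the figure is a barrier of 28.1 kcal/mol in free energy (low modes after Grimme, 1 M) above the separated molecules at ωB97M-V/def2-TZVP//B3LYP-D3(BJ)/def2-SVP in the gas phase.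

Next, the same geometries at other levels: with the saddle point and the minima on both sides kept as optimised at B3LYP-D3(BJ)/def2-SVP, the barrier in electronic energy above the separated molecules in the gas phase comes to 12.3 kcal/mol at B3LYP-D3(BJ)/def2-SVP, 13.0 kcal/mol at PBE0-D3(BJ)/def2-TZVP, 15.6 kcal/mol at ωB97X-D/6-311+G(d,p) and 15.5 kcal/mol at ωB97M-V/def2-TZVP. Turning to the shifts, with B3LYP-D3(BJ)/def2-SVP as the reference, PBE0-D3(BJ)/def2-TZVP//B3LYP-D3(BJ)/def2-SVP moves the barrier, counted from the separated molecules, by no more than 0.7 kcal/mol, in electronic energy in the gas phase: the two values count as about the same. The other one is plain enough: with B3LYP-D3(BJ)/def2-SVP as the reference, ωB97X-D/6-311+G(d,p)//B3LYP-D3(BJ)/def2-SVP gives a barrier, counted from the separated molecules, that is 3.3 kcal/mol higher, in electronic energy in the gas phase.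

Where does the step lead? The step has a reaction energy of -56.4 kcal/mol in electronic energy between the minima at the two ends of the path at ωB97M-V/def2-TZVP//B3LYP-D3(BJ)/def2-SVP in the gas phase. The path also shows a reaction energy of -52.3 kcal/mol in electronic energy between the minima at the two ends of the path at B3LYP-D3(BJ)/def2-SVP in the gas phase. The two sides have a reaction energy of -61.4 kcal/mol in electronic energy between the separate, relaxed molecules of the two sides at ωB97M-V/def2-TZVP//B3LYP-D3(BJ)/def2-SVP in the gas phase. The blind forecast of -42.0 kcal/mol for the reaction energy in electronic energy between the separate, relaxed molecules of the two sides at ωB97M-V/def2-TZVP//B3LYP-D3(BJ)/def2-SVP in the gas phase proved 19.4 kcal/mol too high.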